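What has to happen to the bonds in `c1cc(C2CCC2)c[n:3]c1.[CH2:1]1[O:9][O:2]1>>c1cc(C2CCC2)c[n+:3]([O-:9])c1.[CH2:1]=[O:2]`, and how high is the barrier of this step?

As drawn, from left to right, this step is an oxidation of a pyridine at nitrogen to its N-oxide by a dioxirane. N3-O9 has to form, while O9-O2 and O9-C1 have to break. The two molecules show where each of these bonds lies. One molecule is a pyridine: a six-membered ring of five carbons and one nitrogen, N3. N3 has two ring carbons as neighbours and carries neither a hydrogen nor a substituent in the drawing. A cyclobutyl group is bonded to a ring carbon, and one further ring carbon stands between that carbon and N3. The other molecule is the dioxirane, a three-membered ring of C1, O9 and O2. C1 is a methylene carbon with two hydrogens, bonded to both oxygens, and the two oxygens are bonded to each other. The new bond puts O9 on N3, with a formal positive charge on N3 and a formal negative charge on O9. O2-C1 rises to a double bond, and C1 and O2 make up formaldehyde.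

In this class two molecules meet at the saddle point; its barriers here are measured from the separated molecules, at B3LYP-D3(BJ)/def2-SVP, on that level's own geometries and harmonic frequencies, each gas ideal at 1 atm, 298.15 K. A free energy of activation holds more than the electronic barrier: the changes in zero-point energy and thermal enthalpy, and the entropy change times minus the temperature. This step shows 9.2 kcal/mol as electronic barrier and 19.3 kcal/mol in free energy, hence a correction of +10.1 kcal/mol. Taken alone the entropy term amounts to +10.2 kcal/mol; joining two freely moving molecules into one unit at the saddle point trades translation and rotation for vibration. In the 33 steps counted for this class the median correction is +11.9 kcal/mol, four in five from +9.9 kcal/mol to +12.5 kcal/mol; this step's correction lies inside that range. Expect a further step's barrier in free energy to be its electronic barrier plus 11.9 kcal/mol, with a margin of 2.0 kcal/mol, as in at least four of five counted steps of the class. For this step the sum is 21.1 kcal/mol, the computed barrier 19.3 kcal/mol: a gap of 1.8 kcal/mol, inside the margin.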